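Bonds to make and break in `C[CH2:2][O:9]/[CH:4]=[N:8]/N>>C[CH2:2][N:8](N)[CH:4]=[O:9]`: C2-N8 forms, C2-O9 breaks. The class of this step gathers steps that start from one molecule, drawn from two public data sets and recomputed alike, in each of which, as here, a carbon-nitrogen bond forms, a carbon-oxygen bond breaks, a carbon-oxygen single bond becomes a double bond and a carbon-nitrogen double bond becomes a single bond. The class takes in which changing bonds share an atom and leaves out all else in a structure; in size the members go up to 9 non-hydrogen atoms. The reactant is the hydrazone of ethyl formate, an open chain. C2 is the methylene end of its ethyl group, carrying a methyl group and two hydrogens, and it is tied to O9. O9 is the single-bonded oxygen on C4. C4 is the formate carbon: it bears one hydrogen, O9 and a double bond to N8. N8 has no hydrogen, only C4 and the amino nitrogen as neighbours. The molecule is neutral, with no formal charge on any atom. Four bonds change, all of them among C2, O9, C4 and N8. C4-O9 rises to a double bond, and C4-N8 drops to a single bond. At the saddle point C2, O9, C4 and N8 form a ring of four atoms. The product is a formamide: C4 now bears O9 as its carbonyl oxygen, one hydrogen and N8, and N8 has become a three-connected nitrogen carrying the ethyl group through C2, the amino nitrogen and C4. The geometries come from B3LYP-D3(BJ)/def2-SVP; the barriers, electronic energies in the gas phase, count from the minimum at the reactant end of the path. At M06-2X/def2-TZVP this step's barrier is 63.0 kcal/mol, at ωB97M-V/def2-TZVP 58.6 kcal/mol: a move by -4.4 kcal/mol. Among the 50 steps of its class computed alike the median move is -2.9 kcal/mol; between -4.6 kcal/mol and -2.2 kcal/mol lie eight of ten: this step lies inside that span. For a next step of this class computed alike, add the class's median to its barrier at M06-2X/def2-TZVP and allow 1.7 kcal/mol either way for the barrier at ωB97M-V/def2-TZVP: the sum lay that near in eight of ten or more of the steps counted. With nothing added this step's barriers at M06-2X/def2-TZVP and at ωB97M-V/def2-TZVP lie 4.4 kcal/mol apart; once the median is added the distance is 1.5 kcal/mol (the sum: 60.1 kcal/mol): within the allowance. This step is one of the 50 steps counted.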